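The forecaster in this case saw the structures, the bonds that change, the level and the medium, and it saw no number of the calculation. Energies, distances and charges were all closed to it. The step is drawn as `C[SiH2:8][CH2:9][C@H:2](c1ccc(Cl)cc1)[F:4]>>C[SiH2:8][F:4].Clc1ccc([CH:2]=[CH2:9])cc1`. The step drawn here, read from left to right, is a four-centre beta-elimination of a 2-substituted ethylsilane.

The drawing alone settles which atoms are involved. C2 carries F4 and the para-chlorophenyl ring, and C9 links C2 to Si8, which also bears a methyl group and two hydrogens. On the right-hand side Si8-F4 forms, Si8-C9 and C2-F4 break, and C9-C2 rises to a double bond. One reactant thus gives two products, the silane `C[SiH2]F` and the alkene `C=Cc1ccc(Cl)cc1`. The methyl group stays on silicon, and the chlorine stays on the ring.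

The forecaster pictured F4 passing from C2 to Si8 within a single cyclic arrangement of the reacting atoms. It reasoned that strongly fluorophilic silicon would reach for F4 as C2-F4 stretched. The forecaster argued that the aryl ring on C2 would stabilise the partial positive charge left at the benzylic carbon. The forecaster judged that a four-centre geometry would cost energy, and that a good benzylic leaving site and a fluorophilic acceptor would ease that cost. From that balance it inferred a definite barrier height. It expected C2-F4 to be strongly stretched at the transition state and Si8-F4 to be well on its way. The forecaster concluded that the transition state would be central between reactant and product.

How high, then, is the path? The setting, unless another is named: electronic energy, PBE0-D3(BJ)/def2-TZVP//B3LYP-D3(BJ)/def2-SVP, the gas phase, with a barrier measured from the minimum at the reactant end of the path. The calculation gives a 29.8 kcal/mol barrier at PBE0-D3(BJ)/def2-TZVP//B3LYP-D3(BJ)/def2-SVP in the gas phase, in electronic energy, above the minimum at the reactant end of the path. The blind forecast of 28.0 kcal/mol for the barrier in electronic energy above the minimum at the reactant end of the path at PBE0-D3(BJ)/def2-TZVP//B3LYP-D3(BJ)/def2-SVP in the gas phase was 1.8 kcal/mol too low, which counts as a hit. For the step as a whole, the computed figure is a -18.5 kcal/mol reaction energy at PBE0-D3(BJ)/def2-TZVP//B3LYP-D3(BJ)/def2-SVP in the gas phase, in electronic energy, between the minima at the two ends of the path.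

Where does the fluorine stand at the saddle point? The bond it leaves comes into view with a C2-F4 distance of 1.39 Å at the reactant end of the path and then a C2-F4 distance of 1.93 Å at the transition state. The forecast of 1.95 Å for C2-F4 was 0.02 Å too long, which counts as a hit. On the silicon side, the optimised structures have an Si8-F4 distance of 1.64 Å at the product end of the path and an Si8-F4 distance of 1.91 Å at the transition state. The forecast of 1.85 Å for Si8-F4 was 0.06 Å too short, which counts as a hit. The silicon-carbon bond that breaks shows an Si8-C9 distance of 1.91 Å at the reactant end of the path and then an Si8-C9 distance of 2.07 Å at the transition state.

Distances describe only the geometry, so the electronic description comes next. Bond orders are Wiberg bond orders in the IAO basis and charges are IAO charges, at B3LYP-D3(BJ)/def2-SVP. F4 bears a charge of -0.33 e on F4 at the reactant end of the path and then a charge of -0.53 e on F4 at the transition state. Si8 bears a charge of 0.79 e on Si8 at the reactant end of the path and then a charge of 0.94 e on Si8 at the transition state. The saddle point itself has a bond order of 0.32 for Si8-F4 and a bond order of 1.28 for C9-C2. The bond order of C2-F4 at the transition state, 0.29, is smaller than that of Si8-C9, 0.58.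

How much of each bond change has taken place at that point? C2-F4 stands at 67% of its change in bond order at the transition state; Si8-F4 stands at 47% of its change in bond order; Si8-C9 stands at 36% of its change in bond order. At the transition state, C2-F4 is further along than Si8-C9, and along the path C2-F4 changes before Si8-C9. The path has a single stage. The calculation assigns the step a synchronicity of 0.83 at the transition state. On average the three forming and breaking bonds stand at 50% of their change in bond order at the transition state. The blind forecast that the transition state would be central holds: the saddle point is central.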